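How do I read this step from its structures, and how high is its barrier?

Begin with the groups on the reacting atoms, as drawn: `O=[c:1]1[o:4][n:9][c:7](-[c:6]2cccnc2)[o:3]1>>O=[C:1]=[O:4].c1cnc[c:6]([N:9]=[C:7]=[O:3])c1`. As drawn, from left to right, this step is a loss of carbon dioxide from a dioxazolone to an isocyanate (the Lossen type). The reactant, `O=[c:1]1[o:4][n:9][c:7](-[c:6]2cccnc2)[o:3]1`, carries a five-membered ring made of C1, O4, N9, C7 and O3. C1 is bonded to both ring oxygens, O3 and O4, and it also bears a carbonyl oxygen outside the ring. That carbonyl oxygen carries no label, and its double bond to C1 is present on both sides of the arrow. N9 bears no substituent: its two neighbours are O4 and C7. C7 bears the one substituent on the ring, a six-membered pyridine ring joined through C6. C6 is a carbon of that pyridine, and one further ring carbon separates it from the pyridine nitrogen. The drawing names which bonds differ between the two sides and leaves their sequence open.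

Three bonds break and one forms. The five-membered ring opens at two places: N9-O4 breaks and C1-O3 breaks. C1 and O4, with the carbonyl oxygen, make up the first product, `O=[C:1]=[O:4]`. O4-C1 rises to a double bond, and C1 now bears two double bonds to oxygen. In the other product, `c1cnc[c:6]([N:9]=[C:7]=[O:3])c1`, the pyridine ring has changed its point of attachment: C6-C7 breaks and C6-N9 forms. C7-O3 rises to a double bond. N9 now bears the pyridine ring, and C7 bears two double bonds, one to N9 and one to O3.

Electronic energies in the gas phase, barriers from the reactant at its lowest located minimum; both levels on geometries from B3LYP-D3(BJ)/def2-SVP. 42.5 kcal/mol at B3LYP/def2-SVP, 42.2 kcal/mol at B3LYP-D3(BJ)/def2-SVP: this step's barrier moves by -0.3 kcal/mol between the two. The class's own record, 132 steps computed alike: a median move of -0.3 kcal/mol, eight of ten from -0.5 kcal/mol to -0.1 kcal/mol: this step lies inside that span. Add the class's median to a barrier at B3LYP/def2-SVP: in eight of ten or more of these steps the sum lay within 0.2 kcal/mol of the barrier at B3LYP-D3(BJ)/def2-SVP; on a next step of the class allow for as much. For this step the sum is 42.2 kcal/mol and the barrier at B3LYP-D3(BJ)/def2-SVP 42.2 kcal/mol: 0.0 kcal/mol apart, within the allowance.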